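`O=C[C:6]#[N+:8][S-:1].CC(C)(C)C(=O)[CH:4]=[CH2:2]`

We have two bonds to make on this board, C6-C2 and S1-C4, in the step we write as `O=C[C:6]#[N+:8][S-:1].CC(C)(C)C(=O)[CH:4]=[CH2:2]>>CC(C)(C)C(=O)[C@@H:4]1[S:1][N:8]=[C:6](C=O)[CH2:2]1`. In the same step, C2-C4 drops to a single bond and C6-N8 drops to a double bond.

As drawn, from left to right, this step is a 1,3-dipolar cycloaddition of a nitrile sulfide to an alkene.

Let us read the partners atom by atom. In the nitrile sulfide, C6 carries a formyl group and is triple-bonded to N8, N8 carries the formal positive charge, and S1 at the end of the chain carries the formal negative charge. In the alkene, C4 carries the ketone carbonyl, whose other side is a tert-butyl group, and C2 is the terminal methylene end of the double bond.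

Now the ring. The product as drawn has a five-membered ring, made of one sulfur, one nitrogen and three carbons. S1 is joined to N8 and to C4, C4 carries the ketone group, and C2 links C4 to C6, which holds the formyl group and is double-bonded to N8. The tert-butyl group and both carbonyl groups stand unchanged on the two sides of the arrow.

We have three things to ask of the path: where its transition state lies, what its barrier comes to, and in what sequence the two new bonds arrive. The numbers need a convention. For all that comes, the level is B3LYP-D3(BJ)/def2-SVP in the gas phase and the energies are given in electronic energy, unless something else is named; a barrier is counted from the complex of the two partners. For the bonds, bond orders are Wiberg bond orders in the IAO basis.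

Now we walk the path from the reactant end. Where does the transition state lie? The transition state lies at 22% of the stretch of the path in which the bonds change. Judged by how far the bond changes have come, the transition state is early.

We put our pens on C6 and C2, then on S1 and C4. 22% into the stretch of the path in which the bonds change, the electronic energy at B3LYP-D3(BJ)/def2-SVP in the gas phase stands at 6.6 kcal/mol above the complex of the two partners; C6-C2 is 2.26 Å long (bond order 0.23), S1-C4 is 3.04 Å long (0.13).

How high is the barrier? The calculation gives a 6.6 kcal/mol barrier in electronic energy above the complex of the two partners at B3LYP-D3(BJ)/def2-SVP in the gas phase. Right beside that value comes a 9.8 kcal/mol barrier in electronic energy above the complex of the two partners at ωB97M-V/def2-TZVP//B3LYP-D3(BJ)/def2-SVP in the gas phase.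

Do C6-C2 and S1-C4 change together, or one after the other? Along the path C6-C2 changes before S1-C4. Marking both on the board, we note that C6-C2 reaches half of its change at 37% of the stretch of the path in which the bonds change, and S1-C4 reaches half of its change at 53% of that stretch.

We walk on and come back to S1 and C4, and to C6 and C2. 74% into the stretch of the path in which the bonds change, the electronic energy at B3LYP-D3(BJ)/def2-SVP in the gas phase stands at 19.8 kcal/mol below the complex of the two partners; C6-C2 is 1.54 Å long (bond order 0.93), S1-C4 is 2.51 Å long (0.64). At 74% of that stretch the path is not yet at its end: the energy there lies 20.9 kcal/mol above the minimum at the product end of the path. The step carries a reaction energy in electronic energy between the minima at the two ends of the path at B3LYP-D3(BJ)/def2-SVP in the gas phase that comes to -40.7 kcal/mol. For steps of this kind the more reliable ωB97M-V/def2-TZVP puts the reaction energy about 10 kcal/mol lower than B3LYP-D3(BJ)/def2-SVP does, which would make it about -51 kcal/mol for this step.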